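What can be read off the drawing alone? The reactant `O[C:4]1([CH2:8][OH:5])C[CH2:6]1` is a three-membered carbon ring. Its carbon C4 bears a hydroxyl group and a hydroxymethyl group, which is C8 with O5 and the hydrogen H5. Next to C4 in the ring sits C6, which bears H6. The products are `O[C:4]1=[CH:6]C1`, `[H][H]` and `[CH2:8]=[O:5]`. As drawn, H5-H6 forms, C6-H6 breaks, C8-C4 breaks and O5-H5 breaks. In the drawn products C4-C6 rises to a double bond inside the ring, and O5-C8 rises to a double bond in the fragment that leaves. The reacting atoms H6, C6, C4, C8, O5 and H5 make up a ring of six at the transition state.

What would one expect without a calculation? The forecaster reasoned that two hydrogens on distant atoms would have to meet while several bonds change in one pass, so the barrier should be very high. It reasoned that the new double bond inside the small ring should leave the products costly in energy, so the transition state was expected to be late. On the sequence, the forecaster thought that H6 would need the greater reorganization and that H5 would transfer easily afterwards, so C6-H6 was expected to change before O5-H5. The forecaster pictured all of this as one continuous motion, so a single stage was expected.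

What has to be fixed before any number can be trusted? The conventions. For the energies, what follows is electronic energy at B3LYP-D3(BJ)/def2-SVP in the gas phase wherever nothing else is named, with each barrier counted from the minimum at the reactant end of the path. For the bonds, the bond orders are of Wiberg's kind, in the IAO basis and the charges are IAO charges.

Where do the atoms stand at the start of the stretch, and what has been paid by then? The things to look at are the distance between the two hydrogens and the length of the bond to the hydroxymethyl carbon. In the calculation, 2% into the stretch of the path in which the bonds change, the electronic energy at B3LYP-D3(BJ)/def2-SVP in the gas phase stands at 33.4 kcal/mol above the minimum at the reactant end of the path; H5-H6 is 1.60 Å long (bond order 0.02), C6-H6 is 1.09 Å long (0.93), C8-C4 is 1.92 Å long (0.84), O5-H5 is 0.98 Å long (0.84).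

How high is the top? The calculation gives a barrier of 100.1 kcal/mol in electronic energy above the minimum at the reactant end of the path at B3LYP-D3(BJ)/def2-SVP in the gas phase. With the second functional on the same geometry it gives a barrier of 110.6 kcal/mol in electronic energy above the minimum at the reactant end of the path at ωB97M-V/def2-TZVP//B3LYP-D3(BJ)/def2-SVP in the gas phase. On the height, the blind forecast of 75.0 kcal/mol for the barrier in electronic energy above the minimum at the reactant end of the path at B3LYP-D3(BJ)/def2-SVP in the gas phase came out 25.1 kcal/mol too low.

Where on the stretch does that top lie? According to the calculation, the transition state lies at 57% of the stretch of the path in which the bonds change. On its character, the blind forecast that the transition state would be late holds: judged by how far the bond changes have come, the transition state is late.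

Which of the two bonds to hydrogen goes when? The calculation finds that O5-H5 is half changed at 42% of the stretch of the path in which the bonds change, and that C6-H6 is half changed at 43% of that stretch. On the sequence, the blind forecast that C6-H6 would change before O5-H5 along the path does not hold: along the path O5-H5 and C6-H6 change together.

Is there any pause on the way? On the shape of the path, the forecast that the path would run in one stage holds: along the path the bonds change in one stage.

What remains of the old bonds beyond the top? The hydrogen pair and the two carbon atoms that part are what to look at next. In the calculation, 77% into the stretch of the path in which the bonds change, the electronic energy at B3LYP-D3(BJ)/def2-SVP in the gas phase stands at 96.3 kcal/mol above the minimum at the reactant end of the path; H5-H6 is 0.76 Å long (bond order 0.86), C6-H6 is 1.90 Å long (0.09), C8-C4 is 2.26 Å long (0.17), O5-H5 is 1.76 Å long (0.08).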